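`C[C:7](C)=[N:1][CH:6]=[N+:2]=[CH-:8]`

One bond has to be made: C7-C8. Nothing has to be broken outright. I start from `C[C:7](C)=[N:1][CH:6]=[N+:2]=[CH-:8]` and I want to reach `C[C:7]1(C)[CH:8]=[N:2][CH:6]=[N:1]1`.

I walk the chain. C8 is the terminal carbon and carries the formal negative charge. N2 sits beside it with the formal positive charge. Then come C6, N1 and C7, and C7 bears the two methyl groups. So the two ends of a chain of five atoms must meet. C7-C8 forms, and the chain becomes a ring.

I follow the drawn bonds round. C7-N1 drops to a single bond. C6-N1 rises to a double bond. C6-N2 drops to a single bond. Both formal charges are gone in the product. At the saddle point the reacting atoms form a ring of five atoms. Good, the step is clear to me.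

Now the energies, and I fix my convention: unless something else is named, an energy here is an electronic energy at B3LYP-D3(BJ)/def2-SVP in the gas phase, and a barrier is counted from the minimum at the reactant end of the path. The saddle point and the minima on both sides were optimised at B3LYP-D3(BJ)/def2-SVP. Every other level is a single point on those geometries.

My questions stand open. How high is the barrier at the level of the geometries? What does each of the other two levels make of it? Which way does each of them move the number, and by how much?

I take the barriers in turn. For the ring closure the calculation gives a 12.0 kcal/mol barrier in electronic energy above the minimum at the reactant end of the path at B3LYP-D3(BJ)/def2-SVP in the gas phase. The next level yields a 13.1 kcal/mol barrier in electronic energy above the minimum at the reactant end of the path at B3LYP/def2-SVP//B3LYP-D3(BJ)/def2-SVP in the gas phase. The third level in my list returns a 10.4 kcal/mol barrier in electronic energy above the minimum at the reactant end of the path at ωB97M-V/def2-TZVP//B3LYP-D3(BJ)/def2-SVP in the gas phase.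

Then the reaction energies, same order of levels. The closure comes with a -44.3 kcal/mol reaction energy in electronic energy between the minima at the two ends of the path at B3LYP-D3(BJ)/def2-SVP in the gas phase. Next I note a -43.3 kcal/mol reaction energy in electronic energy between the minima at the two ends of the path at B3LYP/def2-SVP//B3LYP-D3(BJ)/def2-SVP in the gas phase. After that I have a -54.7 kcal/mol reaction energy in electronic energy between the minima at the two ends of the path at ωB97M-V/def2-TZVP//B3LYP-D3(BJ)/def2-SVP in the gas phase.

Now the shifts of the barrier. Set against B3LYP-D3(BJ)/def2-SVP, B3LYP/def2-SVP//B3LYP-D3(BJ)/def2-SVP raises the barrier, counted from the minimum at the reactant end of the path, by 1.1 kcal/mol, both in electronic energy in the gas phase. Set against B3LYP-D3(BJ)/def2-SVP, ωB97M-V/def2-TZVP//B3LYP-D3(BJ)/def2-SVP lowers the barrier, counted from the minimum at the reactant end of the path, by 1.6 kcal/mol, both in electronic energy in the gas phase.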